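`C[CH:3]1[O:7]CC[O:6]1`

Look with me at the small ring in which bonds break and form: three atoms, C3, H3 and O6. In the reactant `C[CH:3]1[O:7]CC[O:6]1` C3 is the ring carbon that carries a methyl group, the hydrogen H3 and two ring oxygens, O6 and O7. The five-membered ring runs from C3 through O7, over two methylene groups, to O6 and back to C3. The product is `C[C-:3]=[O+:7]CC[OH:6]`, an open chain.

What has to happen to get there? Read it off the two drawings. C3-H3 breaks. O6-H3 forms, so the hydrogen ends up on the oxygen that was its neighbour's neighbour. C3-O6 breaks, and with that the five-membered ring opens. In the product C3 is drawn with a negative formal charge and O7 with a positive one, and C3-O7 rises to a double bond. O6 now sits at the end of the chain as a hydroxyl group.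

That leaves you with several open questions. Where do the atoms of the three-membered ring stand at the two ends of the stretch in which the bonds change? Where along that stretch does the transition state lie? How high is the barrier? And does the path run through one stage or through several?

You need two conventions for what comes next. For the energies, barriers are counted from the minimum at the reactant end of the path; unless something else is named they are given in electronic energy, in the gas phase, at B3LYP-D3(BJ)/def2-SVP. For the bonds, by bond order is meant the Wiberg bond order in the IAO basis.

Start near the reactant end and look at the distance from H3 to O6, and at the two bonds that C3 gives up. The calculation finds that at 2% of the stretch of the path in which the bonds change the electronic energy at B3LYP-D3(BJ)/def2-SVP in the gas phase is 21.4 kcal/mol above the minimum at the reactant end of the path, with O6-H3 at 2.26 Å (bond order 0.00), C3-H3 at 1.09 Å (0.93), C3-O6 at 1.79 Å (0.76).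

Now, where is the top? According to the calculation, the transition state comes at 51% of the stretch of the path in which the bonds change. How does that place look when you go by the bonds themselves? Judged by how far the bond changes have come, the transition state is central. And how many stages does the path have? The calculation finds that the path has a single stage.

You can also ask of each bond where its own change reaches the midpoint. For the new bond to oxygen, O6-H3 is half changed at 51% of the stretch of the path in which the bonds change. For the bond from carbon to hydrogen, C3-H3 is half changed at 50% of that stretch, and for the ring bond, C3-O6 is half changed at 48% of that stretch.

How high is the top, then? For the path itself the calculation gives a barrier of 78.4 kcal/mol in electronic energy above the minimum at the reactant end of the path at B3LYP-D3(BJ)/def2-SVP in the gas phase. With energies recalculated on the same geometries it gives a barrier of 81.7 kcal/mol in electronic energy above the minimum at the reactant end of the path at ωB97M-V/def2-TZVP//B3LYP-D3(BJ)/def2-SVP in the gas phase.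

Finally, move on past the top, toward the open chain. Look once again at H3, now close to O6, and at how much remains between C3 and its two former partners. The calculation finds that at 75% of the stretch of the path in which the bonds change the electronic energy at B3LYP-D3(BJ)/def2-SVP in the gas phase is 72.9 kcal/mol above the minimum at the reactant end of the path, with O6-H3 at 0.98 Å (bond order 0.77), C3-H3 at 1.86 Å (0.11), C3-O6 at 2.32 Å (0.17).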